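Begin with the ring of atoms in which the bonds change, and you find it only at the saddle point of this reaction: `CC(=O)O[C@@:9](C)([CH2:5][CH:2]=[CH2:6])[CH:8]=[CH2:3]>>CC(=O)O/[C:9](C)=[CH:8]\[CH2:3][CH2:6][CH:2]=[CH2:5]`. There the reacting atoms form a ring of six, C3, C6, C2, C5, C9 and C8, and its shape is a chair.

What does the left side show you? Start at C9, which carries four different groups: the acetate oxygen, a methyl group, the vinyl group made of C8 and C3, and the allyl group made of C5, C2 and C6. Follow the carbons from one end to the other and you read C6, C2, C5, C9, C8, C3: a chain of six carbons with a double bond at each end, C6-C2 at one end and C8-C3 at the other. C6 and C3 are both methylene ends, and in the reactant nothing joins them.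

And the right side? Now C3 and C6 are bonded to each other, and the chain runs C9, C8, C3, C6, C2, C5. The double bonds stand between C9 and C8 and between C2 and C5. The acetate oxygen and the methyl group stay on C9, which now carries three groups, and the product is an enol acetate with a terminal alkene at its far end, at C5.

Which bonds must change to get from one side to the other? One bond forms and one breaks: C6-C3 forms between the two methylene ends, and C5-C9 breaks. The double bonds move along the chain: C2-C5 rises to a double bond, C9-C8 rises to a double bond, C6-C2 drops to a single bond and C8-C3 drops to a single bond. All of this belongs to the same step, and the bonds to the acetate oxygen and the methyl group stay as drawn.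

How high does this saddle point stand?

No structure was relaxed in a solvent: each number there rests on single points at the gas-phase geometries and is set against the gas phase; energies are electronic, at B3LYP-D3(BJ)/def2-SVP, the barrier counted from the minimum at the reactant end of the path; 0.5 kcal/mol or less counts as about the same. For this chair the calculation gives a barrier of 30.8 kcal/mol in the gas phase. The conductor-like model raises the barrier by 0.6 kcal/mol in acetonitrile and raises it by 0.4 kcal/mol in toluene: the second counts as about the same as in the gas phase. SMD raises the barrier by 0.1 kcal/mol in acetonitrile and lowers it by 0.2 kcal/mol in toluene: both count as about the same as in the gas phase. The two continuum models part most for toluene: SMD gives a barrier 0.6 kcal/mol lower than the conductor-like model. Charges are IAO charges. The labelled atoms are the six chain carbons as drawn, C3, C6, C2, C5, C9 and C8: at them C6-C3 forms, C5-C9 breaks, C2-C5 and C9-C8 rise to double bonds, and C6-C2 and C8-C3 drop to single bonds. At the transition state the labelled atoms bear about as much charge, signs aside, as at the reactant end of the path. Of every 100 steps computed alike whose labelled atoms bear about as much charge, signs aside, at the transition state, acetonitrile in the conductor-like model lowers the barrier in 51, leaves it about the same in 33 and raises it in 16: this step is one of the 16 with the higher barrier; in SMD acetonitrile leaves this step's barrier about the same. B3LYP-D3(BJ)/def2-SVP puts this step's gas-phase barrier too low: on the same geometries ωB97M-V/def2-TZVP gives 38.0 kcal/mol.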